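Two molecules, `C/[CH:4]=[CH:8]/[CH:7]=[CH2:2]` and `FC(F)C[CH:5]=[O:6]`, can join along four paths, and all four start from this one pair. One is a diene: C2 is its methylene end, C4 is its other end and carries the methyl group, and C7 and C8 stand between them, with C2 joined to C7 and C4 joined to C8. The other is an aldehyde: C5 is the carbonyl carbon, O6 the carbonyl oxygen, and C5 carries a methylene group that leads on to a carbon with two fluorine atoms. Each end of the diene bonds to one atom of the carbonyl group, and the atoms C2, C7, C8, C4, C5 and O6 close a ring of six. Two pairings are possible. On the meta paths C2-C5 and C4-O6 form, and the ring oxygen ends up on the methyl-bearing carbon. On the ortho paths C4-C5 and C2-O6 form, and the ring oxygen ends up on the former methylene end. Both pairings share the remaining drawn changes: C5-O6 drops to a single bond, C2-C7 drops to a single bond, C8-C4 drops to a single bond, and C7-C8 rises to a double bond. Each pairing then goes by two names, endo and exo: the two paths of a pairing make the same bonds and end in stereoisomers that differ at C5. The endo meta path ends in `C[C@@H]1C=CC[C@H](CC(F)F)O1`, the endo ortho path in `C[C@H]1C=CCO[C@H]1CC(F)F`, the exo ortho path in `C[C@H]1C=CCO[C@@H]1CC(F)F` and the exo meta path in `C[C@@H]1C=CC[C@@H](CC(F)F)O1`. In each of the four, the reacting atoms form a ring of six atoms at the transition state. How high is the barrier on each path? Does it differ between the two pairings, or between endo and exo? What else sets the four transition states apart, and what of the energy of the products?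

The two forming bonds mark the progress of each path, and bond orders are Wiberg bond orders in the IAO basis, at B3LYP-D3(BJ)/def2-SVP. How far has each new bond come at its transition state? The endo meta path has C2 reaching C5 and C4 reaching O6: C2-C5 has made 52% of its change in bond order at the transition state of the endo meta path, and C4-O6 has made 31% of its change in bond order. On average the two forming bonds stand at 41% of their change in bond order. The endo ortho path pairs the atoms the other way, with C4 reaching C5 and C2 reaching O6: C4-C5 has made 48% of its change in bond order at the transition state of the endo ortho path, and C2-O6 has made 38% of its change in bond order. On average the two forming bonds stand at 43% of their change in bond order. The exo ortho path makes the same two bonds: C4-C5 has made 46% of its change in bond order at the transition state of the exo ortho path, and C2-O6 has made 39% of its change in bond order. On average the two forming bonds stand at 42% of their change in bond order. The exo meta path returns to the meta pairing: C2-C5 has made 49% of its change in bond order at the transition state of the exo meta path, and C4-O6 has made 32% of its change in bond order. On average the two forming bonds stand at 41% of their change in bond order.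

The height of each barrier comes next. The level is ωB97M-V/def2-TZVP//B3LYP-D3(BJ)/def2-SVP in the gas phase, the energies are given in electronic energy and a barrier is counted from the separated molecules, unless something else is named. Set side by side, in rising order of the barrier in electronic energy above the separated molecules at ωB97M-V/def2-TZVP//B3LYP-D3(BJ)/def2-SVP in the gas phase: the exo meta path, 21.3 kcal/mol, and the endo meta path, 21.6 kcal/mol, about the same; the endo ortho path, 25.3 kcal/mol, and the exo ortho path, 26.0 kcal/mol, about the same. For the two meta paths, the barrier in electronic energy above the separated molecules at ωB97M-V/def2-TZVP//B3LYP-D3(BJ)/def2-SVP in the gas phase of the exo meta path and that of the endo meta path lie 0.3 kcal/mol apart, which counts as about the same. The exo meta path and the endo meta path lie too close to name a winner. Across the two pairings, the barrier in electronic energy above the separated molecules at ωB97M-V/def2-TZVP//B3LYP-D3(BJ)/def2-SVP in the gas phase of the exo meta path lies 4.0 kcal/mol below that of the endo ortho path, and the barrier in electronic energy above the separated molecules at ωB97M-V/def2-TZVP//B3LYP-D3(BJ)/def2-SVP in the gas phase of the exo ortho path lies 4.7 kcal/mol above that of the exo meta path.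

What separates the transition states themselves? One measure is how evenly the two new bonds have moved. In rising order of the synchronicity at the transition state: the endo meta path, 0.75, and the exo meta path, 0.79, about the same; the endo ortho path, 0.89, and the exo ortho path, 0.91, about the same. The two meta paths each add a fact of their own: at the transition state of the endo meta path, C2-C5 is further along than C4-O6, and at the transition state of the exo meta path, C2-C5 is further along than C4-O6. As for the place of the saddle point along the path, the transition state is central in all four paths.

Now the products: in rising order of the reaction energy in electronic energy between the separate, relaxed molecules of the two sides at ωB97M-V/def2-TZVP//B3LYP-D3(BJ)/def2-SVP in the gas phase: the endo meta path, -31.6 kcal/mol, and the exo meta path, -30.7 kcal/mol, about the same; the exo ortho path, -28.7 kcal/mol, and the endo ortho path, -28.4 kcal/mol, about the same. Does the reaction energy go along with the barrier here?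

Among the four paths, in every pair that differs in both, the lower barrier in electronic energy above the separated molecules at ωB97M-V/def2-TZVP//B3LYP-D3(BJ)/def2-SVP in the gas phase goes with the lower reaction energy between the separate, relaxed molecules of the two sides.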